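Start from the groups as drawn: `CC[C:5]#[N+:7][CH2-:2].C[C:8]#[C:9]c1cccnc1>>CC[C:5]1=[N:7][CH2:2][C:9](c2cccnc2)=[C:8]1C`. C5 carries an ethyl group and is triple-bonded to N7, which links it to the methylene end C2. N7 bears the formal plus charge and C2 the formal minus charge. On the other partner, C8 carries a methyl group and C9 carries a pyridine ring.

As drawn, from left to right, this step is a 1,3-dipolar cycloaddition of a nitrile ylide to an alkyne.

The new bonds are C5-C8 and C2-C9. C5-N7 and C8-C9 are each drawn triple on the left and double on the right. The product `CCC1=NCC(c2cccnc2)=C1C` holds a five-membered ring.

Before any numbers, the forecast. The forecaster pictured the nitrile ylide as a high-energy, reactive dipole and expected a low barrier. It reasoned that an alkyne substituted at both ends would push that barrier up somewhat. For the whole step, the forecaster reasoned that two pi bonds would turn into two sigma bonds and that the charge separation of the dipole would be quenched. It expected the conjugated ring to add to that gain and the step to run downhill.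

Now, how high is the saddle point?

The setting, unless another is named: electronic energy, ωB97M-V/def2-TZVP//B3LYP-D3(BJ)/def2-SVP, the gas phase, with a barrier measured from the separated molecules. The climb comes out as a 9.1 kcal/mol barrier above the separated molecules, in electronic energy at ωB97M-V/def2-TZVP//B3LYP-D3(BJ)/def2-SVP in the gas phase. The blind forecast of 13.0 kcal/mol for the barrier in electronic energy above the separated molecules at ωB97M-V/def2-TZVP//B3LYP-D3(BJ)/def2-SVP in the gas phase came out 3.9 kcal/mol too high.

Next, the same structures under other levels. Keeping the structures of the saddle point and of the minima on both sides as B3LYP-D3(BJ)/def2-SVP gave them, the barrier in electronic energy above the separated molecules in the gas phase is 5.8 kcal/mol at B3LYP-D3(BJ)/def2-SVP, 4.4 kcal/mol at B3LYP-D3(BJ)/6-31G(d), 7.6 kcal/mol at B3LYP-D3(BJ)/def2-TZVP, 9.1 kcal/mol at ωB97X-D/6-311+G(d,p) and 9.1 kcal/mol at ωB97M-V/def2-TZVP. Staying with the same functional, set against B3LYP-D3(BJ)/def2-SVP, B3LYP-D3(BJ)/6-31G(d)//B3LYP-D3(BJ)/def2-SVP lowers the barrier, counted from the separated molecules, by 1.4 kcal/mol; both barriers are in electronic energy in the gas phase. Still within that functional, set against B3LYP-D3(BJ)/def2-SVP, B3LYP-D3(BJ)/def2-TZVP//B3LYP-D3(BJ)/def2-SVP raises the barrier, counted from the separated molecules, by 1.8 kcal/mol; both barriers are in electronic energy in the gas phase. Changing the functional as well, set against B3LYP-D3(BJ)/def2-SVP, ωB97X-D/6-311+G(d,p)//B3LYP-D3(BJ)/def2-SVP raises the barrier, counted from the separated molecules, by 3.3 kcal/mol; both barriers are in electronic energy in the gas phase.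

Last question for these notes: where does the step lead?

The step ends at a -89.5 kcal/mol reaction energy between the minima at the two ends of the path, in electronic energy at ωB97M-V/def2-TZVP//B3LYP-D3(BJ)/def2-SVP in the gas phase. The path also has a -83.8 kcal/mol reaction energy between the minima at the two ends of the path, in electronic energy at B3LYP-D3(BJ)/def2-SVP in the gas phase. The calculation adds a -95.0 kcal/mol reaction energy between the separate, relaxed molecules of the two sides, in electronic energy at ωB97M-V/def2-TZVP//B3LYP-D3(BJ)/def2-SVP in the gas phase. The blind forecast of -56.0 kcal/mol for the reaction energy in electronic energy between the separate, relaxed molecules of the two sides at ωB97M-V/def2-TZVP//B3LYP-D3(BJ)/def2-SVP in the gas phase came out 39.0 kcal/mol too high.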